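In the step `C[C:2]([CH3:6])=[CH:9][CH-:4][N+:5]#[C:8]c1cccc(C(F)(F)F)c1>>C[C:2](=[CH2:6])/[CH:9]=[CH:4]\[N:5]=[CH:8]\c1cccc(C(F)(F)F)c1`, how far has H6 moved from C6 toward C8 at the transition state?

As drawn, from left to right, this step is a [1,6] shift of hydrogen from a methyl group, cis to the dipole on the far carbon of the vinyl group, to the nitrile carbon of a C-vinyl nitrile ylide, giving a 2-azatriene.

The drawn reactant shows C2 carrying two methyl groups, one of which is C6 with H6 on it. C2 is double-bonded to C9, and C9 is joined to C4. C4 carries the formal negative charge and N5 the formal positive charge. C8, the nitrile carbon, carries the aryl ring with its trifluoromethyl group. Reading across to the product, H6-C8 forms and H6-C6 breaks. In the same step, C6-C2 rises to a double bond, C9-C4 rises to a double bond, C2-C9 drops to a single bond and N5-C8 drops from a triple to a double bond. Three matters stay open. Which of the two bonds to H6 has come further at the saddle point? What charge does H6 carry on the way across? Where between reactant and product does the saddle point lie?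

Bond orders are Wiberg bond orders in the IAO basis and charges are IAO charges, at B3LYP-D3(BJ)/def2-SVP. The optimised saddle point, with a single imaginary frequency of 1081i cm-1, has H6-C8 at 1.44 Å and H6-C6 at 1.30 Å at the transition state. The two bonds to the travelling hydrogen stand at a bond order of 0.38 for H6-C8 and a bond order of 0.54 for H6-C6. On the question of which has come further, at the transition state, H6-C6 and H6-C8 are about equally far along. For the hydrogen itself, the calculation finds 0.14 e on H6 at the reactant end of the path and 0.13 e on H6 at the transition state. As for the position, the transition state is central, and the path has a single stage.

How high is the climb to this point, and where does the step end? Unless something else is named, an energy here is an electronic energy at ωB97M-V/def2-TZVP on geometries from B3LYP-D3(BJ)/def2-SVP in the gas phase and a barrier is counted from the reactant at its lowest located minimum. The calculation gives a barrier of 15.6 kcal/mol at ωB97M-V/def2-TZVP//B3LYP-D3(BJ)/def2-SVP in the gas phase, in electronic energy, above the reactant at its lowest located minimum. The computed step closes with a -27.5 kcal/mol reaction energy at ωB97M-V/def2-TZVP//B3LYP-D3(BJ)/def2-SVP in the gas phase, in electronic energy, between the reactant and the product, each at its lowest located minimum.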